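I begin where the forecaster began. The forecaster pictured the step as a shift of the aminooxy group from one terminus of a three-carbon unit to the other. It reasoned that the oxygen would have to bridge both termini at once. The forecaster judged such a four-atom arrangement to be geometrically and electronically awkward. It thought the oxygen lone pairs could assist, so that the step would look like an internal displacement with some charge separation. To the forecaster the amino group should make the oxygen both a mediocre nucleophile and a mediocre leaving group. It expected only slight help from the methyl group. From all of this the forecaster concluded that the barrier should be high. The forecaster assumed the cumulated product would lie above the conjugated reactant. It inferred that the transition state should therefore be late. On the lengths, the forecaster pictured the old carbon-oxygen bond as considerably stretched and expected the new one to be the shorter of the two. The bridge, it thought, would be almost symmetric with a slight bias toward the new bond.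

Now I read the structures myself. The reactant is `[H]/N=[C:8]([O:3]N)/[CH:4]=[CH:9]\C`. The product is `C[CH:9]([O:3]N)[CH:4]=[C:8]=N`. O3 sits on C8 in the reactant. O3 sits on C9 in the product. So C9-O3 forms and C8-O3 breaks. C4 lies between C8 and C9. That gives a ring of four reacting atoms: C8, C4, C9 and O3. I commit to that picture and turn to the saddle point.

Geometry comes next. The calculation gives lengths of 2.16 Å for C9-O3 and 2.13 Å for C8-O3 at the transition state. I set the two side by side: C9-O3 at the transition state, 2.16 Å, and C8-O3, 2.13 Å, are about the same.

Then the bonding. A word on definitions: the charges are IAO charges and the bond orders are of Wiberg's kind, in the IAO basis, at B3LYP-D3(BJ)/def2-SVP on the data set's geometries. For the bridge the calculation gives a bond order of 0.35 for C9-O3 at the transition state and a bond order of 0.30 for C8-O3. For the carbon backbone it gives a bond order of 1.41 for C4-C9 and a bond order of 1.39 for C8-C4. On how far each oxygen bond has come: C9-O3 has made 36% of its change in bond order, and C8-O3 has made 71% of its change in bond order. I note the comparison: at the transition state, C8-O3 is further along than C9-O3. As an average, the two forming and breaking bonds have made 54% of their change in bond order on average at the transition state. The calculation also gives a synchronicity of 0.68 at the transition state. For the charge separation I look at the atoms and find O3 with a charge of -0.45 e at the transition state, C8 with a charge of 0.29 e and C9 with a charge of 0.03 e.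

Now I need energies. The convention: energies are given in electronic energy at B3LYP-D3/TZVP in the gas phase, unless something else is named, and a barrier is counted from the reactant as the data set optimised it on its own. The RGD1 data set reports no path followed from this saddle point at a DFT level; it assigned the saddle point to this reaction with a trained classifier; the energies, at B3LYP-D3/TZVP, are the set's own, and the bond orders and charges are ours, at B3LYP-D3(BJ)/def2-SVP on the set's geometries. For the climb the calculation gives a barrier in electronic energy at B3LYP-D3/TZVP in the gas phase (above the reactant as the data set optimised it on its own) that comes to 58.8 kcal/mol. Between the two sides it gives a reaction energy of 17.7 kcal/mol in electronic energy at B3LYP-D3/TZVP in the gas phase (between the molecules of the two sides, each as the data set optimised it on its own). For the way back it gives a 41.1 kcal/mol reverse barrier in electronic energy at B3LYP-D3/TZVP in the gas phase (above the product as the data set optimised it on its own).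

I go through the items one at a time. On the new bond: the blind forecast of 1.95 Å for C9-O3 at the transition state was 0.21 Å too short. On the old bond: the forecast of 2.05 Å for C8-O3 was 0.08 Å too short, which counts as a hit. On the position of the saddle point: the blind forecast that the transition state would be late does not hold: the saddle point is central. On the barrier: the blind forecast of 40.0 kcal/mol for the barrier in electronic energy at B3LYP-D3/TZVP in the gas phase (above the reactant as the data set optimised it on its own) was 18.8 kcal/mol too low.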